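`C=[C:2](C)[C:5](=O)[N:1](N)[CH:9]=O`

Two carbonyl carbons and an amino group sit on N1 in the reaction `C=[C:2](C)[C:5](=O)[N:1](N)[CH:9]=O>>C=[C:2](C)[CH:9]=O.N[N:1]=[C:5]=O`. C5 is an amide carbonyl carbon and bears the alkene carbon C2; C9 is a formyl carbon and bears one hydrogen. C2 carries a methyl group and a methylene end.

This step is classed by the bonds that change in it: a carbon-carbon bond forms, a carbon-carbon bond breaks, a carbon-nitrogen bond breaks and a carbon-nitrogen single bond becomes a double bond; the other members are steps that start from one molecule, taken from two public data sets and computed anew, that share this pattern. The sorting looks at the changing bonds and at which of them share an atom, at nothing beyond in the molecule; the members hold up to 10 non-hydrogen atoms.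

What kind of molecule is the reactant? The structure `C=C(C)C(=O)N(N)C=O` is an open chain with no ring in it: the amide of an unsaturated acid, whose nitrogen also carries the formyl group and the amino group.

Which bonds change, and between which atoms? C2-C9 forms and C5-C2 breaks, so the formyl carbon C9 takes the place of C5 on C2. N1-C9 breaks in the same step, and N1-C5 rises to a double bond. At the saddle point the reacting atoms C2, C5, N1 and C9 form a ring of four atoms.

What comes out of the step? One molecule splits into two: `C=[C:2](C)[CH:9]=O`, an unsaturated aldehyde in which C2 now bears the formyl group, and `N[N:1]=[C:5]=O`, an isocyanate in which C5 stands doubly bonded to N1 and to its oxygen, with the amino group on N1.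

The geometries come from B3LYP-D3(BJ)/def2-SVP; the barriers, electronic energies in the gas phase, count from the minimum at the reactant end of the path.

This step's barrier reads 79.4 kcal/mol at M06-2X/def2-TZVP and 78.8 kcal/mol at ωB97M-V/def2-TZVP, a move by -0.6 kcal/mol. For that change the class's median is -0.3 kcal/mol over 162 steps computed alike; eight of ten lie between -1.4 kcal/mol and +1.0 kcal/mol; this step lies inside that span. In the median the class hardly moves, by -0.3 kcal/mol: what matters is the allowance; for a next step of this class computed alike, add the class's median to its barrier at M06-2X/def2-TZVP and allow 1.3 kcal/mol either way for the barrier at ωB97M-V/def2-TZVP: the sum lay that near in eight of ten or more of the steps counted. Taken as it is, this step's barrier at M06-2X/def2-TZVP misses the one at ωB97M-V/def2-TZVP by 0.6 kcal/mol; once the median is added the distance is 0.3 kcal/mol (the sum: 79.1 kcal/mol): within the allowance. This step is itself among the 162 steps counted.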